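`C[N+:4]([BH-:6](c1ccco1)c1ccco1)=[CH2:8]`

Same in both reactions: N4 carries a methyl group, a methylene end C8 through a double bond, and boron B6, and B6 carries H6 and two furyl rings. The drawn steps are `C[N+:4]([BH-:6](c1ccco1)c1ccco1)=[CH2:8]>>C[N:4]([B:6](c1ccco1)c1ccco1)[CH3:8]` for the 2-furyl member and `C[N+:4]([BH-:6](c1ccoc1)c1ccoc1)=[CH2:8]>>C[N:4]([B:6](c1ccoc1)c1ccoc1)[CH3:8]` for the 3-furyl member. Reading either one forward, H6 moves from B6 to C8: H6-C8 forms, B6-H6 breaks, and C8-N4 drops to a single bond. C8 ends up as a methyl group on N4, beside the one already there, and in the product B6 holds only N4 and the two rings.

Each furyl ring has five atoms, one of them oxygen. The one thing that differs is the point at which each ring is joined to boron. In the 2-furyl member, the ring carbon bound to B6 is also bound to the ring oxygen. In the 3-furyl member, one ring carbon stands between them. The rings sit directly on B6, and B6 is the atom that gives up H6 in this step.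

Open questions for later me: how high is the barrier in each member? What does moving the attachment point do to it? What do the two saddle points look like, and where does each step end?

Barriers are counted from the reactant at its lowest located minimum; unless something else is named they are given in electronic energy, in the gas phase, at ωB97M-V/def2-TZVP//B3LYP-D3(BJ)/def2-SVP. With the attachment point moved along the ring, going from the 2-furyl member to the 3-furyl member lowers the barrier in electronic energy above the reactant at its lowest located minimum at ωB97M-V/def2-TZVP//B3LYP-D3(BJ)/def2-SVP in the gas phase by 1.7 kcal/mol, from 32.5 kcal/mol to 30.8 kcal/mol.

Now the two saddle points, one beside the other. By bond order is meant the Wiberg bond order in the IAO basis, by charge the IAO charge, at B3LYP-D3(BJ)/def2-SVP. The bond to ask about to begin with is B6-H6, on the atom that bears the rings, and then H6-C8 at the methylene end. How far has each come in the two members? Where on the path do the saddle points lie? For position, the transition state is early in both members. Side by side, the two members are about the same in the mean share of their change in bond order that the two forming and breaking bonds have made, the charge on B6, the charge on C8 and the synchronicity, all at the transition state.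

That leaves the atom in transit, H6. At the saddle points the calculation puts a charge of 0.03 e on H6 at the transition state of the 2-furyl member, beside a charge of 0.01 e on H6 at the transition state of the 3-furyl member.

Where does each step end? Both end at a neutral product with a methyl pair on N4, and the reaction energy in electronic energy between the reactant and the product, each at its lowest located minimum at ωB97M-V/def2-TZVP//B3LYP-D3(BJ)/def2-SVP in the gas phase for the 2-furyl member, -29.3 kcal/mol, is higher than that for the 3-furyl member, -30.9 kcal/mol.

To close, a second pair of barriers to keep beside the first: the barrier in electronic energy above the reactant at its lowest located minimum at B3LYP-D3(BJ)/def2-SVP in the gas phase for the 2-furyl member, 33.0 kcal/mol, is higher than that for the 3-furyl member, 31.5 kcal/mol.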